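Methyl groups and a trifluoroethyl group stand on or next to the reacting atoms in `C[C:5]#[N+:2][CH2-:3].C/[N:9]=[CH:1]/CC(F)(F)F>>C[C:5]1=[N:2][CH2:3][N:9](C)[C@@H:1]1CC(F)(F)F`. The step drawn here, read from left to right, is a 1,3-dipolar cycloaddition of a nitrile ylide to an imine. In the nitrile ylide, C5 bears a methyl group and is triply bound to N2, which carries the formal positive charge. N2 is also joined to C3, a methylene end that carries the formal negative charge. In the imine, N9 bears a methyl group and is doubly bound to C1. C1 bears one hydrogen and a methylene group capped by a trifluoromethyl group. Two bonds form: C5-C1 joins the ylide carbon that bears the methyl group to the imine carbon, and C3-N9 joins the methylene end to the imine nitrogen. C1-N9 drops to a single bond. The product holds a new five-membered ring, in which N2 has a double bond to C5 and neither nitrogen bears a formal charge. C1 is now a stereocentre, with its hydrogen and its trifluoroethyl group.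

The two barriers are taken from the separated molecules; one level serves throughout, B3LYP-D3(BJ)/def2-SVP in the gas phase, for geometries and harmonic frequencies too; in this class two molecules meet at the saddle point. The energy that vibrations keep at absolute zero, the zero-point energy, differs between starting point and saddle point: that difference is added to the electronic barrier. This step's barrier is 2.8 kcal/mol in electronic energy and 4.1 kcal/mol with zero-point energy: a correction of +1.3 kcal/mol. Counted over 30 of the class's steps, the correction has a median of +1.7 kcal/mol; the middle four fifths reach from +1.3 kcal/mol to +2.0 kcal/mol; the step told here lies at the lower end of that range. For a further step of the class: its electronic barrier plus 1.7 kcal/mol, margin 0.4 kcal/mol: enough in at least four of five counted steps. This step's own sum, 4.5 kcal/mol, misses the computed 4.1 kcal/mol by 0.4 kcal/mol: inside the margin.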